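Which bonds have to be made and broken in `[CH:7]#[N+:2][CH2-:5].CN(C)C(=O)[CH:9]=[C:1](C)C>>CN(C)C(=O)[C@@H:9]1[CH2:5][N:2]=[CH:7][C:1]1(C)C`?

As drawn, from left to right, this step is a 1,3-dipolar cycloaddition of a nitrile ylide to an alkene.

Two bonds form, C7-C1 and C5-C9, and C1-C9 drops to a single bond.

Which atoms of the ylide take part? `[CH:7]#[N+:2][CH2-:5]` is a chain of three heavy atoms. C7 is a terminal carbon with one hydrogen, joined to N2 by a triple bond. N2 carries the formal positive charge. C5, a methylene end, carries the formal negative charge.

What sits at the two carbons of the alkene? In `C[C:1](C)=[CH:9]C(=O)N(C)C`, C9 bears one hydrogen and the carbonyl carbon of the dimethylamide group. C1 bears two methyl groups and no hydrogen.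

What is new in the product? `CN(C)C(=O)[C@@H:9]1[CH2:5][N:2]=[CH:7][C:1]1(C)C` has a five-membered ring of C9, C5, N2, C7 and C1, with a double bond between N2 and C7 and no formal charges. C1 is now a quaternary carbon, and C9 is a stereocentre.

The two barriers are taken from the separated molecules; one level serves throughout, B3LYP-D3(BJ)/def2-SVP in the gas phase, for geometries and harmonic frequencies too; in this class two molecules meet at the saddle point. No vibration is ever at rest; what all of them keep at absolute zero is the zero-point energy, and its change enters the barrier. In electronic energy the barrier is 2.6 kcal/mol, with zero-point energy 4.1 kcal/mol: this step's correction comes to +1.5 kcal/mol. Four in five of 250 counted steps of the class show a correction from +0.9 kcal/mol to +1.6 kcal/mol, median +1.2 kcal/mol; this step's correction lies inside that range. To estimate a further step of this class, add 1.2 kcal/mol to its electronic barrier and expect to be within 0.4 kcal/mol, as for at least four in five counted steps. Checked on this step itself: 3.8 kcal/mol from the rule, 4.1 kcal/mol from the calculation, a distance of 0.3 kcal/mol, inside the margin.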